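`COC(=O)C[N+:5](=[CH2:4])[O-:6].CO/[CH:1]=[CH:3]/C#N`

Across four cycloadditions that differ only in the group on N5, which quantity changes from member to member along with the barrier?

The case is best read from one drawn reaction, that of the (methoxycarbonyl)methyl member: `COC(=O)C[N+:5](=[CH2:4])[O-:6].CO/[CH:1]=[CH:3]/C#N>>COC(=O)C[N:5]1[CH2:4][C@H:3](C#N)[C@@H:1](OC)[O:6]1`. The dipole `[CH2:4]=[N+:5]([O-:6])CC(=O)OC` meets the alkene `CO/[CH:1]=[CH:3]/C#N`, and this alkene is common to all four members. Two bonds form, C4-C3 and O6-C1. C4-N5 drops to a single bond, and C3-C1 drops to a single bond as well. The cyano group stands on C3 and the methoxy group on C1, so the methylene end C4 is joined to the carbon bearing the cyano group, and O6 to the carbon bearing the methoxy group. The product ring holds five atoms as drawn: N5, C4, C3, C1 and O6. In every member the reacting atoms form a ring of five atoms at the transition state.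

What differs sits on N5, the middle atom of the dipole, and N5 takes up no new bond of its own. The varied group is attached directly to that atom and holds none of the bonds that form. In the (methoxycarbonyl)methyl member a methylene links N5 to the ester group. The cyclopropyl member `[CH2:4]=[N+:5]([O-:6])C1CC1` stands apart as drawn: a carbon of a three-membered ring is bonded to N5. The ethyl member `[CH2:4]=[N+:5]([O-:6])CC` and the allyl member `C=CC[N+:5](=[CH2:4])[O-:6]` reach N5 through a methylene, as the (methoxycarbonyl)methyl member does. The three methylene members divide in turn. In the allyl and the (methoxycarbonyl)methyl member the atom beyond the methylene carries a double bond, a carbon-carbon one in the first and a carbon-oxygen one in the second. In the ethyl member that atom is a methyl carbon.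

The drawings leave several questions open. How high is the barrier for each group? Does the reaction energy go with it? What happens at the saddle point itself, in the length of C4-C3, in the progress of the two new bonds, and in the charge on the alkene carbons?

The barriers come first, and here the level is ωB97M-V/def2-TZVP//B3LYP-D3(BJ)/def2-SVP in the gas phase, energies are told in electronic energy and a barrier is measured from the separated molecules, save where something else is named. Side by side, the barrier in electronic energy above the separated molecules at ωB97M-V/def2-TZVP//B3LYP-D3(BJ)/def2-SVP in the gas phase for the (methoxycarbonyl)methyl member, 6.5 kcal/mol, is lower than that for the cyclopropyl member, 8.4 kcal/mol. Next to the cyclopropyl member stands the ethyl member, and the barrier in electronic energy above the separated molecules at ωB97M-V/def2-TZVP//B3LYP-D3(BJ)/def2-SVP in the gas phase for the cyclopropyl member, 8.4 kcal/mol, and that for the ethyl member, 7.5 kcal/mol, are about the same. The remaining pair brings in the allyl member: the barrier in electronic energy above the separated molecules at ωB97M-V/def2-TZVP//B3LYP-D3(BJ)/def2-SVP in the gas phase for the ethyl member, 7.5 kcal/mol, is higher than that for the allyl member, 5.9 kcal/mol. Over all four members the calculation finds a range of 2.5 kcal/mol between the lowest and the highest value of the barrier in electronic energy above the separated molecules at ωB97M-V/def2-TZVP//B3LYP-D3(BJ)/def2-SVP in the gas phase in the series. Beside it stands a range of 4.0 kcal/mol between the lowest and the highest value of the barrier in electronic energy above the separated molecules at B3LYP-D3(BJ)/def2-SVP in the gas phase in the series.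

The first quantity to set beside these barriers is the reaction energy. In rising order of the reaction energy in electronic energy between the separate, relaxed molecules of the two sides at ωB97M-V/def2-TZVP//B3LYP-D3(BJ)/def2-SVP in the gas phase: the (methoxycarbonyl)methyl member, -38.7 kcal/mol; the allyl member, -36.0 kcal/mol, and the cyclopropyl member, -35.8 kcal/mol, about the same; the ethyl member, -34.7 kcal/mol.

The second quantity belongs to the saddle point: how long is the new carbon-carbon contact there? The optimised structures have C4-C3 measuring 2.17 Å at the transition state of the (methoxycarbonyl)methyl member and C4-C3 measuring 2.13 Å at the transition state of the cyclopropyl member. For the remaining two members they have C4-C3 measuring 2.15 Å at the transition state of the ethyl member and C4-C3 measuring 2.16 Å at the transition state of the allyl member.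

How far have the two new bonds come at that point? On the terms used from here on, bond orders are Wiberg bond orders in the IAO basis and charges are IAO charges, at B3LYP-D3(BJ)/def2-SVP. C4-C3 has covered 40% of the way to its product bond order at the transition state of the (methoxycarbonyl)methyl member, and O6-C1 has covered 39% of the way to its product bond order. In the cyclopropyl member, C4-C3 has covered 42% of the way to its product bond order at the transition state of the cyclopropyl member, and O6-C1 has covered 38% of the way to its product bond order. Taken as a pair, at the transition state of the cyclopropyl member, C4-C3 and O6-C1 are about equally far along. The ethyl member has its own pair: C4-C3 has covered 40% of the way to its product bond order at the transition state of the ethyl member, and O6-C1 has covered 39% of the way to its product bond order. For the allyl member, C4-C3 has covered 39% of the way to its product bond order at the transition state of the allyl member, and O6-C1 has covered 38% of the way to its product bond order.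

A further quantity is the charge on C3, the atom bearing the cyano group. The calculation finds C3 with a charge of -0.27 e at the transition state of the (methoxycarbonyl)methyl member and C3 with a charge of -0.27 e at the transition state of the cyclopropyl member. On the same atom, the two remaining members have C3 with a charge of -0.27 e at the transition state of the ethyl member and C3 with a charge of -0.28 e at the transition state of the allyl member.

Where on its path does each saddle point lie? The transition state of the (methoxycarbonyl)methyl member is early, and the transition state of the cyclopropyl member is central. For the two remaining members, the transition state of the ethyl member is early, and the transition state of the allyl member is early.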